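`CCC/[C:6](C)=[S+:3]/[O-:1].c1coc([C:5]#[CH:8])n1`

The bonds of this step change in a ring of five atoms at the saddle point, O1, S3, C6, C8 and C5, and the step as drawn is `CCC/[C:6](C)=[S+:3]/[O-:1].c1coc([C:5]#[CH:8])n1>>CCC[C@@:6]1(C)[S:3][O:1][C:5](c2ncco2)=[CH:8]1`. The step drawn here, read from left to right, is a 1,3-dipolar cycloaddition of a sulfine (a thiocarbonyl oxide) to an alkyne.

What has to be known first is what the structures themselves say. On the left, C6 carries a methyl group and a propyl chain and is double-bonded to S3. S3 bears a formal positive charge and O1 a formal negative one. In the other molecule, C5 and C8 share a triple bond, and C5 also carries a five-membered ring holding oxygen and nitrogen. Two bonds form, C6-C8 and O1-C5. C6-S3 drops to a single bond. C8-C5 is triple on the left and double on the right. The product holds a five-membered ring made of C6, S3, O1, C5 and C8.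

The saddle point and the minima on both sides were optimised at B3LYP-D3(BJ)/def2-SVP, and every other level here is a single point on those geometries. How high is this barrier? And how far does that number depend on the level at which the energy is taken?

What follows is electronic energy at B3LYP-D3(BJ)/def2-SVP in the gas phase wherever nothing else is named, with each barrier counted from the separated molecules.

A sceptic starts with the level that keeps the basis set of the geometry's own level. Going from B3LYP-D3(BJ)/def2-SVP to PBE0-D3(BJ)/def2-SVP//B3LYP-D3(BJ)/def2-SVP, in electronic energy in the gas phase, moves the barrier, counted from the separated molecules, by 0.4 kcal/mol, which counts as about the same. What happens when the basis set changes as well? Going from B3LYP-D3(BJ)/def2-SVP to PBE0-D3(BJ)/def2-TZVP//B3LYP-D3(BJ)/def2-SVP, in electronic energy in the gas phase, raises the barrier, counted from the separated molecules, by 6.1 kcal/mol. And with another functional and another basis set again? Going from B3LYP-D3(BJ)/def2-SVP to M06-2X/6-311+G(d,p)//B3LYP-D3(BJ)/def2-SVP, in electronic energy in the gas phase, raises the barrier, counted from the separated molecules, by 6.4 kcal/mol.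

A shift leaves the height itself open, so what does each level give? The count begins with a barrier in electronic energy above the separated molecules at B3LYP-D3(BJ)/def2-SVP in the gas phase that comes to 12.9 kcal/mol. Next stands a barrier in electronic energy above the separated molecules at PBE0-D3(BJ)/def2-SVP//B3LYP-D3(BJ)/def2-SVP in the gas phase that comes to 12.5 kcal/mol. The calculation then has a barrier in electronic energy above the separated molecules at PBE0-D3(BJ)/def2-TZVP//B3LYP-D3(BJ)/def2-SVP in the gas phase that comes to 19.0 kcal/mol. The last entry is a barrier in electronic energy above the separated molecules at M06-2X/6-311+G(d,p)//B3LYP-D3(BJ)/def2-SVP in the gas phase that comes to 19.3 kcal/mol.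

One question remains: what separates the two ends of the step, level by level? The geometry's own level brings a -61.1 kcal/mol reaction energy in electronic energy between the separate, relaxed molecules of the two sides at B3LYP-D3(BJ)/def2-SVP in the gas phase. Beside it stands a -68.6 kcal/mol reaction energy in electronic energy between the separate, relaxed molecules of the two sides at PBE0-D3(BJ)/def2-SVP//B3LYP-D3(BJ)/def2-SVP in the gas phase. Then comes a -51.7 kcal/mol reaction energy in electronic energy between the separate, relaxed molecules of the two sides at PBE0-D3(BJ)/def2-TZVP//B3LYP-D3(BJ)/def2-SVP in the gas phase. The count closes with a -59.4 kcal/mol reaction energy in electronic energy between the separate, relaxed molecules of the two sides at M06-2X/6-311+G(d,p)//B3LYP-D3(BJ)/def2-SVP in the gas phase. Outside that comparison, ωB97M-V/def2-TZVP, which benchmarks usually find more accurate, gives this step a barrier of 24.0 kcal/mol and a reaction energy of -50.6 kcal/mol on the same geometries.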